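`CC[C:4](/[CH:6]=[CH:2]\C)=[O:5].C[CH:3]=[CH2:8]`

I start with the atoms. C4 is a carbonyl carbon, and it carries O5, an ethyl group and C6. C6 is double-bonded to C2, and C2 carries a methyl group. In the alkene, C3 carries a methyl group and C8 is a methylene end. The reaction as drawn is `CC[C:4](/[CH:6]=[CH:2]\C)=[O:5].C[CH:3]=[CH2:8]>>CC[C:4]1=[CH:6][C@@H:2](C)[C@H:3](C)[CH2:8][O:5]1`.

The step drawn here, read from left to right, is a hetero-Diels-Alder reaction of a heterodiene with an alkene.

Now I read the bonds. C2-C3 forms and O5-C8 forms. C6-C4 rises to a double bond. C2-C6, C4-O5 and C3-C8 each drop to a single bond. The product holds a six-membered ring of C4, C6, C2, C3, C8 and O5. At the saddle point the reacting atoms form a ring of six atoms, and the shape is endo, with methyl as the reference group.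

Two questions are open. How high is the barrier at the level of the geometry? How far does that number differ at the other levels?

I fix the ground first. The saddle point and the minima on both sides were optimised at B3LYP-D3(BJ)/def2-SVP. Every other level is a single point on those structures. The level is B3LYP-D3(BJ)/def2-SVP in the gas phase, the energies are given in electronic energy and a barrier is counted from the separated molecules, unless something else is named.

The calculation gives a 23.7 kcal/mol barrier in electronic energy above the separated molecules at B3LYP-D3(BJ)/def2-SVP in the gas phase. For the step as a whole, it finds a reaction energy that comes to -27.8 kcal/mol in electronic energy between the separate, relaxed molecules of the two sides at B3LYP-D3(BJ)/def2-SVP in the gas phase.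

On to the single points, one functional at a time. What does M06-2X/6-311+G(d,p) say? The step carries a 27.8 kcal/mol barrier in electronic energy above the separated molecules at M06-2X/6-311+G(d,p)//B3LYP-D3(BJ)/def2-SVP in the gas phase. Its two sides are separated by a reaction energy that comes to -30.4 kcal/mol in electronic energy between the separate, relaxed molecules of the two sides at M06-2X/6-311+G(d,p)//B3LYP-D3(BJ)/def2-SVP in the gas phase. In electronic energy in the gas phase, the change from B3LYP-D3(BJ)/def2-SVP to M06-2X/6-311+G(d,p)//B3LYP-D3(BJ)/def2-SVP raises the barrier, counted from the separated molecules, by 4.1 kcal/mol.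

I keep that functional and change the basis set. What does M06-2X/def2-TZVP say? This single point yields a 29.3 kcal/mol barrier in electronic energy above the separated molecules at M06-2X/def2-TZVP//B3LYP-D3(BJ)/def2-SVP in the gas phase. For the whole step I get a reaction energy that comes to -29.7 kcal/mol in electronic energy between the separate, relaxed molecules of the two sides at M06-2X/def2-TZVP//B3LYP-D3(BJ)/def2-SVP in the gas phase. In electronic energy in the gas phase, the change from B3LYP-D3(BJ)/def2-SVP to M06-2X/def2-TZVP//B3LYP-D3(BJ)/def2-SVP raises the barrier, counted from the separated molecules, by 5.6 kcal/mol.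

Now the other functional. What does ωB97X-D/def2-SVP say? Here the computed step has a 27.9 kcal/mol barrier in electronic energy above the separated molecules at ωB97X-D/def2-SVP//B3LYP-D3(BJ)/def2-SVP in the gas phase. Its two sides give a reaction energy that comes to -33.3 kcal/mol in electronic energy between the separate, relaxed molecules of the two sides at ωB97X-D/def2-SVP//B3LYP-D3(BJ)/def2-SVP in the gas phase. In electronic energy in the gas phase, the change from B3LYP-D3(BJ)/def2-SVP to ωB97X-D/def2-SVP//B3LYP-D3(BJ)/def2-SVP raises the barrier, counted from the separated molecules, by 4.2 kcal/mol.

One level remains, ωB97X-D/6-311+G(d,p). The saddle point now comes out with a 29.2 kcal/mol barrier in electronic energy above the separated molecules at ωB97X-D/6-311+G(d,p)//B3LYP-D3(BJ)/def2-SVP in the gas phase. Across the step stands a reaction energy that comes to -28.5 kcal/mol in electronic energy between the separate, relaxed molecules of the two sides at ωB97X-D/6-311+G(d,p)//B3LYP-D3(BJ)/def2-SVP in the gas phase. In electronic energy in the gas phase, the change from B3LYP-D3(BJ)/def2-SVP to ωB97X-D/6-311+G(d,p)//B3LYP-D3(BJ)/def2-SVP raises the barrier, counted from the separated molecules, by 5.5 kcal/mol.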